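The ring at the saddle point of `CO[Si](OC)(OC)[C:6](=[CH2:1])[CH2:8][S@:2](C)=[O:9]>>CO[Si](OC)(OC)[C:6]([CH2:1][O:9][S:2]C)=[CH2:8]` holds five reacting atoms: C1, C6, C8, S2 and O9.

Which bonds change within this ring? Reading the two sides of the arrow, C1-O9 forms and C8-S2 breaks. C6-C8 rises to a double bond, while C1-C6 drops to a single bond and S2-O9 drops to a single bond. C6 keeps its silicon with the three methoxy groups, and S2 keeps its methyl group. The step drawn here, read from left to right, is a [2,3]-sigmatropic rearrangement of an allylic sulfoxide or selenoxide (the Mislow-Evans type).

On which structures do the energies rest? The saddle point and the minima on both sides were optimised at B3LYP-D3(BJ)/def2-SVP, and each of the other levels below is a single point on those geometries. For the energies that come next, the level is B3LYP-D3(BJ)/def2-SVP in the gas phase, the energies are given in electronic energy and a barrier is counted from the reactant at its lowest located minimum, unless something else is named.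

How high is the step at the geometry's own level, and where does the product lie? The calculation arrives at a barrier of 12.9 kcal/mol at B3LYP-D3(BJ)/def2-SVP in the gas phase, in electronic energy, above the reactant at its lowest located minimum. The balance of the step is a -8.2 kcal/mol reaction energy at B3LYP-D3(BJ)/def2-SVP in the gas phase, in electronic energy, between the reactant and the product, each at its lowest located minimum.

How far do these two numbers depend on the level? Start with the basis set of the geometry's own level: what does B3LYP/def2-SVP give on these structures? On those geometries the result is a barrier of 13.0 kcal/mol at B3LYP/def2-SVP//B3LYP-D3(BJ)/def2-SVP in the gas phase, in electronic energy, above the reactant at its lowest located minimum. Going from B3LYP-D3(BJ)/def2-SVP to B3LYP/def2-SVP//B3LYP-D3(BJ)/def2-SVP, in electronic energy in the gas phase, moves the barrier, counted from the reactant at its lowest located minimum, by 0.1 kcal/mol: the two values count as about the same. Its balance for the step is a -10.1 kcal/mol reaction energy at B3LYP/def2-SVP//B3LYP-D3(BJ)/def2-SVP in the gas phase, in electronic energy, between the reactant and the product, each at its lowest located minimum.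

Now the second basis set: what comes of B3LYP-D3(BJ)/6-31G(d)? On the same geometries this comes to a barrier of 14.4 kcal/mol at B3LYP-D3(BJ)/6-31G(d)//B3LYP-D3(BJ)/def2-SVP in the gas phase, in electronic energy, above the reactant at its lowest located minimum. Going from B3LYP-D3(BJ)/def2-SVP to B3LYP-D3(BJ)/6-31G(d)//B3LYP-D3(BJ)/def2-SVP, in electronic energy in the gas phase, raises the barrier, counted from the reactant at its lowest located minimum, by 1.5 kcal/mol. The step here has a -6.2 kcal/mol reaction energy at B3LYP-D3(BJ)/6-31G(d)//B3LYP-D3(BJ)/def2-SVP in the gas phase, in electronic energy, between the reactant and the product, each at its lowest located minimum.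

And B3LYP/6-31G(d), on that same basis set? The calculation comes to a barrier of 14.5 kcal/mol at B3LYP/6-31G(d)//B3LYP-D3(BJ)/def2-SVP in the gas phase, in electronic energy, above the reactant at its lowest located minimum. Going from B3LYP-D3(BJ)/def2-SVP to B3LYP/6-31G(d)//B3LYP-D3(BJ)/def2-SVP, in electronic energy in the gas phase, raises the barrier, counted from the reactant at its lowest located minimum, by 1.6 kcal/mol. For the two ends of the step there is a -8.1 kcal/mol reaction energy at B3LYP/6-31G(d)//B3LYP-D3(BJ)/def2-SVP in the gas phase, in electronic energy, between the reactant and the product, each at its lowest located minimum.

Two further functionals remain. What does M06-2X/6-31G(d) give on the second basis set? On the same geometries the answer is a barrier of 18.6 kcal/mol at M06-2X/6-31G(d)//B3LYP-D3(BJ)/def2-SVP in the gas phase, in electronic energy, above the reactant at its lowest located minimum. Going from B3LYP-D3(BJ)/def2-SVP to M06-2X/6-31G(d)//B3LYP-D3(BJ)/def2-SVP, in electronic energy in the gas phase, raises the barrier, counted from the reactant at its lowest located minimum, by 5.7 kcal/mol. The two ends of the step stand at a -10.4 kcal/mol reaction energy at M06-2X/6-31G(d)//B3LYP-D3(BJ)/def2-SVP in the gas phase, in electronic energy, between the reactant and the product, each at its lowest located minimum.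

What, finally, does ωB97X-D/def2-SVP give, back on the basis set of the geometry's own level? On those geometries the answer is a barrier of 18.3 kcal/mol at ωB97X-D/def2-SVP//B3LYP-D3(BJ)/def2-SVP in the gas phase, in electronic energy, above the reactant at its lowest located minimum. Going from B3LYP-D3(BJ)/def2-SVP to ωB97X-D/def2-SVP//B3LYP-D3(BJ)/def2-SVP, in electronic energy in the gas phase, raises the barrier, counted from the reactant at its lowest located minimum, by 5.4 kcal/mol. Its balance for the step is a -9.5 kcal/mol reaction energy at ωB97X-D/def2-SVP//B3LYP-D3(BJ)/def2-SVP in the gas phase, in electronic energy, between the reactant and the product, each at its lowest located minimum. Outside that comparison, ωB97M-V/def2-TZVP, which benchmarks usually find more accurate, gives this step a barrier of 24.8 kcal/mol and a reaction energy of +1.2 kcal/mol on the same geometries. In solution an allylic sulfoxide is as a rule more stable than its sulfenate, so that rearrangement usually runs slightly uphill.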